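How high is the barrier of this step, and how far apart are the atoms of the two changing bonds at its transition state?

Let us begin with what the forecaster could see, and what it could not. It had the drawn structures of the step and the list of bonds that change. It had no number from the calculation. You can look at the same drawing: `O=C(O[C@H]1Cc2ccccc2C[C@H]1OC(=O)[c:1]1[cH:11][c:8]([O:7][CH2:10][CH:2]=[CH2:6])c(Br)c(O)[cH:5]1)c1cc(O)c(Br)c(O)c1>>O=C(O[C@H]1Cc2ccccc2C[C@H]1OC(=O)[C:1]1=[CH:5]C(O)=C(Br)[C:8](=[O:7])[C@@H:11]1[CH2:6][CH:2]=[CH2:10])c1cc(O)c(Br)c(O)c1`. The change drawn is a Claisen rearrangement of an allyl aryl ether.

Read the left side with me. The six-membered ring carries the ester group on C1, and C8 of that ring carries O7. O7 is bonded to C10, one end of a three-carbon allyl group whose other carbons are C2 and C6. C11 is the ring carbon between C1 and C8, and it bears a hydrogen. The other ring neighbour of C8 bears bromine.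

Now compare the right side. C6-C11 forms and C10-O7 breaks. C2-C10 becomes a double bond, and C6-C2 turns into a single bond. O7-C8 becomes double, which makes O7 a carbonyl oxygen on C8 in the product. C1-C5 turns into a double bond as well.

From these structures the forecaster reasoned toward a barrier. The forecaster reasoned that the ring would lose its aromatic stabilization. That loss should make the step a hard one. The forecaster expected the bromine to twist the allyloxy group out of the ring plane, which should help a little. It expected the effects of the ester group on C1 to cancel roughly. The remote second ester and its neighbouring rings should be spectators. The forecaster guessed one value for the barrier from these points.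

The same reading should give the two lengths. The forecaster expected C10-O7 to be stretched beyond a normal single bond. It expected the forming C6-C11 bond to be a little longer than that. The forecaster reasoned that partial carbon-carbon bonds would be longer than a breaking carbon-oxygen bond.

Now let us turn to the calculation, beginning with the energy. The scale is gas-phase electronic energy, from the path's first minimum, if nothing else is said. Both energies and geometries were produced by a neural network potential named OrbMol v2. For this step there is a barrier that comes to 33.0 kcal/mol. The blind guess of 36.0 kcal/mol for the barrier was 3.0 kcal/mol too high. The other energy to note is a reaction energy of 2.2 kcal/mol between the minima at either end. One starting conformer underlies the barrier.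

Next come the bonds, one group at a time. GFN2-xTB gave the bond orders, of Wiberg's kind. For the two bonds that form and break, the computation gives a C6-C11 bond order of 0.33 at the saddle and a C10-O7 bond order of 0.32. Within the allyl group, the same structure shows a C2-C10 bond order of 1.47 and a C6-C2 bond order of 1.47. Around the ring you can read a C8-C11 bond order of 1.21, a C11-C1 bond order of 1.24 and a C1-C5 bond order of 1.53. The bond from the ring to the oxygen has an O7-C8 bond order of 1.41.

That leaves the lengths you asked about. Take the carbon-oxygen bond that breaks, with C10-O7 measuring 1.44 Å in the path's first minimum and C10-O7 measuring 2.07 Å in the transition state. The guess of 2.15 Å for C10-O7 ended up 0.08 Å too long. The new carbon-carbon bond comes with C6-C11 measuring 1.56 Å at the end of the path and C6-C11 measuring 2.18 Å at the saddle point. The forecast of 2.30 Å for C6-C11 proved 0.12 Å too long. The potential approximates ωB97M-V in def2-TZVPD. The energy of the saddle point was lowered by three tenths of a kcal/mol, a correction fitted to DFT on related steps.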